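`C=[C:1](C)[N:9]([N:7]=[NH2+])[NH-:4]>>[H]/[N:4]=[N:9]/[N:7](N)[C:1](=C)C`

On the way to the transition state, is it the central nitrogen atom of the chain, the one that holds the isopropenyl group, whose charge changes most toward the negative?

As drawn, the reactant is a chain of nitrogen atoms with an anionic imide end and a cationic terminal end, and an isopropenyl group on the inner nitrogen atom. The isopropenyl group migrates to the neighbouring nitrogen atom: N7-C1 forms and C1-N9 breaks.

In e, and in the order reactant end of the path, transition state, product end, the labelled atoms bear these IAO charges, at B3LYP-D3(BJ)/def2-SVP: N4 -0.57, -0.51, -0.34; N9 0.22, 0.03, -0.06; C1 0.11, 0.14, 0.11; N7 -0.18, -0.06, 0.05.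

N9 is the nitrogen atom from which the isopropenyl carbon departs, flanked in the drawing by the anionic nitrogen and by the doubly bonded nitrogen of the chain, and on the way to the transition state N9 has become more negative by 0.19 e: the largest such shift among the labelled atoms. N7 is that doubly bonded neighbour, the atom that receives the isopropenyl carbon and that also holds the cationic terminal nitrogen; on the way to the transition state N7 has become more positive by 0.12 e: the largest such shift among the labelled atoms. About half of the shift in charge on the labelled atoms is done by the transition state.

Bond by bond, the Wiberg order (IAO basis, at B3LYP-D3(BJ)/def2-SVP) at the reactant end of the path, the transition state, the product end: N7-C1 0.01, 0.40, 1.08; C1-N9 0.97, 0.49, 0.01; N9-N4 1.29, 1.48, 1.80; in addition, as drawn, the double bond between N7 and the cationic terminal nitrogen drops to a single bond.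

Over the bonds that form or break (N7-C1 and C1-N9), and not over those that only change their order, the synchronicity at the transition state comes to 0.84; at 1 all of them would have gone through the same share of their change in bond order. Reactant end of the path, transition state, product end: in that order, the sum of the Wiberg orders of the changing bonds that end at one atom: N9 (C1-N9 and N9-N4): 2.26, 1.97, 1.81, the transition state's neither the lowest nor the highest of the three by as much as 0.10.

For this migration of the isopropenyl group from one nitrogen atom to the next, the calculation gives a barrier of 40.5 kcal/mol in electronic energy above the minimum at the reactant end of the path at ωB97M-V/def2-TZVP//B3LYP-D3(BJ)/def2-SVP in the gas phase.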